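Look at the bonds to be made and broken, with their atom labels, in the reaction as drawn: `CC(C)/[CH:9]=[S+:4]/[O-:6].C[C:2](C(=O)C(F)(F)F)=[CH2:7]>>CC(C)[C@@H:9]1[S:4][O:6][CH2:7][C@@:2]1(C)C(=O)C(F)(F)F`. The step drawn here, read from left to right, is a 1,3-dipolar cycloaddition of a sulfine (a thiocarbonyl oxide) to an alkene. What must be made? C9-C2 forms, a new bond between the carbon of the sulfine and the substituted carbon of the alkene, and O6-C7 forms, a new bond between the sulfine oxygen and the methylene end of the alkene. What gives way? C9-S4 drops to a single bond, and C2-C7 drops to a single bond. And S4-O6? You find it drawn as a single bond on both sides of the arrow, and the drawing alone shows you no change there.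

Now take the partners one at a time. In `CC(C)/[CH:9]=[S+:4]/[O-:6]` you have a chain of three atoms, C9, S4 and O6. C9 carries one hydrogen and an isopropyl group, S4 is drawn with a formal positive charge, and O6 with a formal negative charge. In `[CH2:7]=[C:2](C)C(=O)C(F)(F)F` the alkene runs from C7, a methylene end with two hydrogens, to C2. C2 carries a methyl group and a ketone carbonyl, and the carbon of that carbonyl bears a trifluoromethyl group.

How do the atoms meet? At the saddle point the reacting atoms form a ring of five atoms, and the arrangement is exo, with the ketone carbonyl s-trans to the C2-C7 double bond. And what do you get? In `CC(C)[C@@H:9]1[S:4][O:6][CH2:7][C@@:2]1(C)C(=O)C(F)(F)F` the two new bonds close a five-membered ring, and the formal charges are gone. S4 now bears C9 and O6, O6 bears S4 and C7, and C2 is a quaternary stereocentre carrying its methyl group and its ketone carbonyl. C9, also a stereocentre as drawn, keeps its hydrogen and its isopropyl group.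

On geometries from B3LYP-D3(BJ)/def2-SVP throughout: electronic energies in the gas phase, with barriers from the complex of the two partners. Counted from the separated molecules this step's barrier at B3LYP-D3(BJ)/def2-SVP is 1.0 kcal/mol: the two first bind to a complex 10.4 kcal/mol below them, and it is from that complex that the climb to the saddle point starts; so the barriers here count from it. The depth of the complex is no sharp number here: in a double-zeta basis close partners borrow each other's basis functions, and that lowers both the complex and the transition state by a few kcal/mol against the separated molecules. 11.4 kcal/mol at B3LYP-D3(BJ)/def2-SVP, 18.5 kcal/mol at B3LYP-D3(BJ)/def2-TZVP: this step's barrier moves by +7.1 kcal/mol between the two. The 450 steps of its class computed alike show +5.7 kcal/mol in the median for that change, eight of ten between +4.5 kcal/mol and +6.9 kcal/mol: this step lies over the upper end of that span. What to allow for on a next step of this class computed alike: 1.2 kcal/mol around the barrier at B3LYP-D3(BJ)/def2-SVP with the class's median added, as in eight of ten or more of these steps. For this step the sum is 17.1 kcal/mol and the barrier at B3LYP-D3(BJ)/def2-TZVP 18.5 kcal/mol: 1.4 kcal/mol apart, outside the allowance; without the median added the miss is 7.1 kcal/mol; this step is itself among the 450 steps counted.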